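The 4-cyanophenyl member: `N#Cc1ccc([C@H:8]2[CH2:2][C:3](C(F)(F)F)=[N:5]2)cc1>>N#Cc1ccc(/[CH:8]=[N:5]/[C:3](C(F)(F)F)=[CH2:2])cc1`. The propanoyl member: `CCC(=O)[C@H:8]1[CH2:2][C:3](C(F)(F)F)=[N:5]1>>CCC(=O)/[CH:8]=[N:5]/[C:3](C(F)(F)F)=[CH2:2]`. As drawn, from left to right, either reaction is a four-electron ring opening of a 1-azetine.

The single change between the two structures is the group on C8: a 4-cyanophenyl ring in the 4-cyanophenyl member and a propanoyl group in the propanoyl member. Each reactant is a four-membered ring of C2, C3, N5 and C8, with a double bond between C3 and N5. C2 is a methylene carbon, and C3 carries a trifluoromethyl group. C8 carries one hydrogen and the varied group, and it is drawn as a stereocentre. In the 4-cyanophenyl member, a benzene ring is bound to C8 and bears a cyano group at the para position. In the propanoyl member, C8 is bound to a carbonyl carbon, which also bears an ethyl group. In both reactions, one bond breaks: C2-C8. C2-C3 rises to a double bond, N5-C8 rises to a double bond, and C3-N5 drops to a single bond. The varied group therefore sits directly on an atom of the breaking bond. Each product is an open chain of C8, N5, C3 and C2, with a methylene end at C2. The trifluoromethyl group remains on C3, and the varied group remains on C8 beside its one hydrogen.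

Electronic energy and the level B3LYP-D3(BJ)/def2-SVP apply to every barrier here; no lower barrier is named where the two lie within 1.0 kcal/mol; no structure is optimised anew in the solvent model: the geometries are the gas-phase ones; the two barriers have the same kind of zero: the reactant at its lowest located minimum. In the gas phase the barrier is 26.5 kcal/mol for the 4-cyanophenyl member and 31.7 kcal/mol for the propanoyl member; the gap is 5.2 kcal/mol, and the lower barrier is the 4-cyanophenyl member's. In a conductor-like polarizable continuum model of toluene, the 4-cyanophenyl member has a barrier of 26.7 kcal/mol and the propanoyl member one of 31.6 kcal/mol: the 4-cyanophenyl member has the lower barrier, by 4.9 kcal/mol. Between the gas phase and the conductor-like model of toluene the two barriers move by +0.2 kcal/mol (the 4-cyanophenyl member) and -0.1 kcal/mol (the propanoyl member): the gap (the propanoyl member's barrier less the 4-cyanophenyl member's) goes from +5.2 kcal/mol to +4.9 kcal/mol and so moves by 0.3 kcal/mol. Taking the counted pairs of the class together, 399 pairs of 336 reactions, a gap moves by 0.2 kcal/mol in the median where a barrier moves by 0.2 kcal/mol (sizes alone), and by 0.5 kcal/mol or less in eight pairs of ten; 266 of the pairs have a gap that is called in the gas phase: in the conductor-like model of toluene the order is kept in 256 of these, turned round in none and too close to call in 10; this pair is among those counted. Should a further pair of this class come up, the estimate of the gap in the conductor-like model of toluene is the gap in the gas phase, to within 0.5 kcal/mol in eight cases of ten; the barriers themselves move no further in this class: 0.2 kcal/mol in the median against 0.2 kcal/mol; the 0.5 kcal/mol comes from the spread of the gaps' moves and says nothing of the error of the continuum model. Worked on this pair: a move of 0.3 kcal/mol, within the allowance of 0.5 kcal/mol; the order of the two holds, with the 4-cyanophenyl member the lower in the gas phase as in the conductor-like model of toluene.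

How often such an estimate holds was counted on some computed cases of the class; for further cases it may hold less often.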